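On seeing the structures, the forecaster thought of a shift of the pinacol kind, with the vinyl group bridging two carbons. Let me walk you through what it had before it and how it argued, and then we go through the computed structure item by item.

What do the drawn structures tell you? Partner A is `C=[CH:5][CH:1](C)[C:4](C)=[O:6]`, which bears C1, C4, C5 and O6, and partner B is `N[OH:7]`, which bears H7 and O7. The whole change is `C=[CH:5][CH:1](C)[C:4](C)=[O:6].N[OH:7]>>C=[CH:5][C:4](C)([OH:6])[CH:1](C)[O:7]N`. The vinyl carbon C5 leaves the carbon next to the carbonyl group and goes over to the carbonyl carbon: C1-C5 breaks and C4-C5 forms. The oxygen of the other molecule takes the vacated place, where C1-O7 forms. The hydrogen changes its oxygen: H7-O7 breaks and O6-H7 forms. The carbonyl bond C4-O6 drops to a single bond. The reacting atoms form a ring of six atoms at the saddle point.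

How did the argument run from there? The forecaster reasoned that so many bonds changing in one step would demand a highly organised arrangement. It reasoned that the hydrogen moving toward O6 should make C4 a keener acceptor for the migrating carbon. The forecaster thought that a vinyl group could migrate reasonably well, and that the methyl groups would give some support to the carbon left behind. Against this, the forecaster argued that a neutral molecule without a real cation would pay a penalty for coupling a shift, a capture and a hydrogen transfer, so the climb was expected to be a high one. For the geometry, the forecaster pictured C5 still attached to both carbons, so C1-C5 should be stretched substantially. The forecaster assumed that the hydrogen transfer would trail the motion of the heavy atoms, so H7-O7 should be lengthened only modestly. With the bridging midway and the hydrogen started, the forecaster judged that the transition state would be central.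

Now to the computed structure, and you begin with the geometry. Where does the migrating carbon stand? The bond it leaves starts with a C1-C5 distance of 1.51 Å at the reactant end of the path, and the optimised saddle point has a C1-C5 distance of 2.03 Å at the transition state. The forecast of 2.00 Å for C1-C5 was 0.03 Å too short, which counts as a hit. On the other side of the bridge you find a C4-C5 distance of 1.66 Å.

And the hydrogen? The calculation starts from an H7-O7 distance of 0.98 Å at the reactant end of the path and arrives at an H7-O7 distance of 1.05 Å at the transition state. On this length, the forecast of 1.15 Å for H7-O7 was 0.10 Å too long, which counts as a hit. Toward its new oxygen there is an O6-H7 distance of 1.47 Å, and the incoming oxygen shows a C1-O7 distance of 2.38 Å.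

How high is the climb? A word on conventions before the number: unless something else is named, an energy here is an electronic energy at M06-2X/def2-TZVP on geometries from B3LYP-D3(BJ)/def2-SVP in the gas phase, and a barrier is counted from the complex of the two partners. For this step the computation yields a barrier in electronic energy above the complex of the two partners at M06-2X/def2-TZVP//B3LYP-D3(BJ)/def2-SVP in the gas phase that comes to 68.2 kcal/mol. The blind forecast of 45.0 kcal/mol for the barrier in electronic energy above the complex of the two partners at M06-2X/def2-TZVP//B3LYP-D3(BJ)/def2-SVP in the gas phase was 23.2 kcal/mol too low.

There remains the question of how far each bond has come, and for that you need one more convention: the bond orders are of Wiberg's kind, in the IAO basis and the charges are IAO charges, at B3LYP-D3(BJ)/def2-SVP. For the carbon skeleton, C4-C5 has covered 69% of the way to its product bond order at the transition state, and C1-C5 has covered 67% of the way to its product bond order. For the remaining three bonds, C1-O7 has covered 16% of the way to its product bond order, O6-H7 has covered 21% of the way to its product bond order, and H7-O7 has covered 20% of the way to its product bond order. Over the whole set, on average the several forming and breaking bonds stand at 39% of their change in bond order. As for the place of the saddle point on the path, the blind forecast that the transition state would be central does not hold: this is an early transition state.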